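`C=[CH:1]/[CH:2]=[CH:4]\[CH3:8]`

Two bonds have to break here, C8-H8 and C1-H1, and one new bond, H1-H8, forms. That is the whole job as read from `C=[CH:1]/[CH:2]=[CH:4]\[CH3:8]>>C=[C:1]=[CH:2][CH:4]=[CH2:8].[H][H]`. The starting material `C=[CH:1]/[CH:2]=[CH:4]\[CH3:8]` carries a methyl group, C8, on one end of a cis double bond, and C1 with its hydrogen H1 sits on the other side of that double bond, joined through C2. The two hydrogens leave as `[H][H]`. What stays is `C=C=CC=C`.

The carbon skeleton has to rearrange its double bonds to make this work. C8-C4 rises to a double bond. C2-C4 drops to a single bond. C2-C1 rises to a double bond, and as C1 keeps the double bond to its terminal methylene neighbour, it ends up with two double bonds. At the saddle point the reacting atoms form a ring of six atoms: C1, C2, C4, C8, H8 and H1.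

How high is the hill for throwing out a hydrogen molecule this way? How much energy separates the two ends of the path? And how does the number depend on the level chosen for the energy, when the structures are left as they were optimised?

A word on bookkeeping comes ahead of any energy: barriers are counted from the minimum at the reactant end of the path; unless something else is named they are given in electronic energy, in the gas phase, at B3LYP-D3(BJ)/def2-SVP. For the climb to the saddle point the calculation finds a barrier in electronic energy above the minimum at the reactant end of the path at B3LYP-D3(BJ)/def2-SVP in the gas phase that comes to 72.7 kcal/mol. Across the whole step it gives a reaction energy in electronic energy between the minima at the two ends of the path at B3LYP-D3(BJ)/def2-SVP in the gas phase that comes to 50.3 kcal/mol.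

Now the same hybrid with its dispersion term taken out. This single point yields a barrier in electronic energy above the minimum at the reactant end of the path at B3LYP/def2-SVP//B3LYP-D3(BJ)/def2-SVP in the gas phase that comes to 74.6 kcal/mol. On the part of that term, at B3LYP-D3(BJ)/def2-SVP, in electronic energy, the D3(BJ) dispersion term lowers the barrier, counted from the minimum at the reactant end of the path, by 2.0 kcal/mol. The matching value for the step as a whole is a reaction energy in electronic energy between the minima at the two ends of the path at B3LYP/def2-SVP//B3LYP-D3(BJ)/def2-SVP in the gas phase that comes to 50.0 kcal/mol.

Next come the two levels with the triple-zeta basis. The one taken up here has a barrier in electronic energy above the minimum at the reactant end of the path at M06-2X/def2-TZVP//B3LYP-D3(BJ)/def2-SVP in the gas phase that comes to 76.6 kcal/mol. As a shift, set against B3LYP-D3(BJ)/def2-SVP, M06-2X/def2-TZVP//B3LYP-D3(BJ)/def2-SVP raises the barrier, counted from the minimum at the reactant end of the path, by 4.0 kcal/mol, both in electronic energy in the gas phase. Between the ends of the path it has a reaction energy in electronic energy between the minima at the two ends of the path at M06-2X/def2-TZVP//B3LYP-D3(BJ)/def2-SVP in the gas phase that comes to 48.2 kcal/mol.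

The remaining level comes with a barrier in electronic energy above the minimum at the reactant end of the path at ωB97M-V/def2-TZVP//B3LYP-D3(BJ)/def2-SVP in the gas phase that comes to 76.9 kcal/mol. Its value for the step end to end is a reaction energy in electronic energy between the minima at the two ends of the path at ωB97M-V/def2-TZVP//B3LYP-D3(BJ)/def2-SVP in the gas phase that comes to 49.2 kcal/mol. For the comparison with the starting value, set against B3LYP-D3(BJ)/def2-SVP, ωB97M-V/def2-TZVP//B3LYP-D3(BJ)/def2-SVP raises the barrier, counted from the minimum at the reactant end of the path, by 4.3 kcal/mol, both in electronic energy in the gas phase.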